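`C[C:3](=[O:8])[C@H:5](c1ccccn1)[SiH:7](C)C>>C/[C:3]([O:8][SiH:7](C)C)=[CH:5]\c1ccccn1`

`C[C:3](=[O:8])[C@H:5](C1OCCO1)[SiH:7](C)C>>C/[C:3]([O:8][SiH:7](C)C)=[CH:5]\C1OCCO1`

The two reactions drawn here belong to one class: read from left to right, each is a 1,3-shift of a silyl group from carbon to oxygen.

The same reacting core stands in both reactants: the carbonyl carbon C3, which bears a methyl group and a double bond to O8, is joined to the stereogenic carbon C5, which bears one hydrogen and the silicon atom Si7. Si7 carries two methyl groups and one hydrogen of its own. The bond changes are shared as well: the Si7-O8 bond forms and the Si7-C5 bond breaks, while C5-C3 rises to a double bond and C3-O8 drops to a single bond. The one group that is changed stands directly on C5, a reacting atom and one end of the bond that breaks. In the 2-pyridyl member it is a pyridine ring, joined to C5 through the ring carbon next to the nitrogen. In the 1,3-dioxolan-2-yl member it is a saturated five-membered ring, joined to C5 through the ring carbon between the two oxygen atoms. No bond of either ring forms or breaks as drawn. Each product is a silyl enol ether: C3 bears the methyl group and O8, O8 carries the dimethylsilyl unit, and C5 bears one hydrogen and the ring of its member.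

No structure is optimised anew in the solvent model: the geometries are the gas-phase ones; a gap is called only where it is larger than 1.0 kcal/mol; every barrier below is an electronic energy at B3LYP-D3(BJ)/def2-SVP; a barrier means, for both members, the height above the reactant at its lowest located minimum. In the gas phase the barrier is 27.0 kcal/mol for the 2-pyridyl member and 31.5 kcal/mol for the 1,3-dioxolan-2-yl member, a gap of 4.5 kcal/mol with the 2-pyridyl member as the lower. For the 2-pyridyl member the barrier in a conductor-like polarizable continuum model of acetonitrile is 27.9 kcal/mol, for the 1,3-dioxolan-2-yl member it is 32.0 kcal/mol: the two lie 4.1 kcal/mol apart, and the 2-pyridyl member has the lower barrier. Set against the gas phase, the conductor-like model of acetonitrile moves the 2-pyridyl member's barrier by +0.9 kcal/mol and the 1,3-dioxolan-2-yl member's by +0.5 kcal/mol: the gap (the 1,3-dioxolan-2-yl member's barrier less the 2-pyridyl member's) goes from +4.5 kcal/mol to +4.1 kcal/mol and so moves by 0.4 kcal/mol. With 196 pairs of 185 reactions of this class counted, the median size of a barrier's move is 0.8 kcal/mol, that of a gap's move 0.5 kcal/mol; 0.9 kcal/mol or less is the move of eight gaps in ten; 127 of the pairs have a gap that is called in the gas phase: in the conductor-like model of acetonitrile the order is kept in 114 of these, turned round in none and too close to call in 13; this pair is one of those counted. If a further pair of this class is in question, the gap in the gas phase carries over to the conductor-like model of acetonitrile as it is, within 0.9 kcal/mol in eight cases of ten; against a gap's 0.5 kcal/mol, a barrier's own median move is 0.8 kcal/mol: more, but not twice as much; these numbers are on the change of medium alone, not on how true the continuum model is. Worked on this pair: a move of 0.4 kcal/mol, within the allowance of 0.9 kcal/mol; the pair's order holds: the 2-pyridyl member has the lower barrier in the gas phase and in the conductor-like model of acetonitrile.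

How often such an estimate holds was counted on some computed cases of the class; for further cases it may hold less often.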